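How high is the barrier of this step, and what should I carry from it to a further reaction of its kind?

Start with what the drawing shows at the reacting atoms: `Cc1cn[c:2]([O:4]/[CH:1]=[N:6]/C)nc1>>Cc1cn[c:2]([N:6](C)[CH:1]=[O:4])nc1`.

As drawn, from left to right, this step is a Chapman rearrangement.

The reactant is built on a pyrimidine, a six-membered ring with two nitrogens. The ring carbon opposite C2 carries a methyl group, and the other two ring carbons each carry a hydrogen. C2 is the ring carbon that stands between the two ring nitrogens, and its substituent is O4. From O4 the chain continues to C1, a carbon with one hydrogen, and C1 is joined to N6 by a double bond. N6 carries a methyl group. Read along the chain, the four reacting atoms are linked in the order C2, O4, C1, N6, and N6 has no bond to C2 in the reactant.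

Now compare the two sides of the arrow. One bond forms and one breaks: C2-N6 forms, and C2-O4 breaks. The two bonds of the chain between them change their order: O4-C1 rises to a double bond, and C1-N6 drops to a single bond. Neither ring nitrogen is a reacting atom, and the methyl group on the ring stays on its carbon.

New in the product is the bond from the ring to nitrogen: N6 now bears the ring, its methyl group and C1, while C1 bears its hydrogen and a double bond to O4, which makes it a formyl group.

Counted from the reactant at its lowest located minimum; in this class one molecule passes through the saddle point; all at B3LYP-D3(BJ)/def2-SVP in the gas phase, the geometries and harmonic frequencies too. Vibrations keep half a quantum each even at absolute zero: the zero-point energy; its change on the way to the saddle point goes into the barrier. This reaction's barrier: 35.3 kcal/mol in electronic energy, 34.1 kcal/mol with zero-point energy; the correction is -1.2 kcal/mol. In the 127 reactions counted for this class the median correction is -1.7 kcal/mol, four in five from -1.9 kcal/mol to -1.4 kcal/mol. A margin of 0.3 kcal/mol around the electronic barrier less 1.7 kcal/mol took in at least four in five of these reactions: keep it for a further reaction. What the median correction gives here, 33.6 kcal/mol, misses the computed 34.1 kcal/mol by 0.5 kcal/mol: outside the margin.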